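The bonds to be made and broken are read from `CCC(=O)[C:1]1=[CH:8][CH:5]=[CH:9][C@@:2]1(C)[CH:4]=O>>CCC(=O)[C@:1]1([CH:4]=O)[CH:8]=[CH:5][CH:9]=[C:2]1C`: C4-C1 forms and C4-C2 breaks. As drawn, from left to right, this step is a [1,5]-sigmatropic shift of an acyl group around a cyclopentadiene ring.

The reactant has a five-membered all-carbon ring, with the atoms C1, C8, C5, C9 and C2 in that order and C2 joined back to C1. The ring holds two double bonds, C1-C8 and C5-C9, which are linked through C8-C5. C2 is the one saturated ring carbon. Besides its ring neighbours C1 and C9, it bears a methyl group and a formyl group, whose carbon is C4. These four substituents are all different, and C2 is a stereocentre as drawn. C4 bears one hydrogen and a doubly bonded oxygen, and both stay on it. C1 bears a propanoyl group, attached through its carbonyl carbon, so the ketone stands directly on the double bond C1-C8. C8, C5 and C9 each bear one hydrogen, and none of these hydrogens changes its carbon.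

C1 and C2 are direct neighbours in the ring, so C4 exchanges one ring carbon for the adjacent one. One bond forms and one breaks, and four ring bonds change their order. C2-C9 rises to a double bond, and C8-C5 rises to a double bond. C1-C8 drops to a single bond, and C5-C9 drops to a single bond.

In the product, C1 is the saturated ring carbon and a new stereocentre, bearing the formyl and propanoyl groups side by side on the one atom. C2 now belongs to a double bond and bears the methyl group as its one substituent.

Counted from the reactant at its lowest located minimum; in this class one molecule passes through the saddle point; all at B3LYP-D3(BJ)/def2-SVP, geometries and harmonic frequencies too, as an ideal gas at 298.15 K and 1 atm. The Gibbs free energy of activation is the electronic barrier plus the changes in zero-point energy and thermal enthalpy, plus the entropy term, which is minus the temperature times the change in entropy. This reaction's barrier: 16.0 kcal/mol in electronic energy, 15.9 kcal/mol in free energy; the correction is -0.1 kcal/mol. Four in five of 145 counted reactions of the class show a correction from -1.4 kcal/mol to +0.1 kcal/mol, median -0.6 kcal/mol; here it lies inside that range. What to try on a further reaction of the class: take off 0.6 kcal/mol, allow a margin of 0.8 kcal/mol; at least four cases in five stayed inside that. Here: 15.4 kcal/mol with the median correction, 15.9 kcal/mol by the calculation: 0.5 kcal/mol apart, inside the margin.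

How often such an estimate holds was counted on some computed cases of the class; for further cases it may hold less often.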